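The ring of atoms in which the bonds change in `[H]/N=[C:6](\C(=O)O)[CH2:7][CH3:2]>>[CH2:2]=[CH2:7].[H]/N=[CH:6]/C(=O)O` is, at the saddle point, a ring of four atoms: C6, C7, C2 and H2. Sorted by what happens to the bonds, this step stands with steps that start from one molecule, from two public data sets, recomputed at one level, in which likewise a carbon-hydrogen bond forms, a carbon-carbon bond breaks, a carbon-hydrogen bond breaks and a carbon-carbon single bond becomes a double bond. Membership goes by the changing bonds and by which of them share an atom, not by what else the molecule bears; the largest member has 10 non-hydrogen atoms.

What is the starting molecule? It is `[H]/N=[C:6](/[CH2:7][CH3:2])C(=O)O`, and it reacts alone. C6 is the imine carbon: a double bond joins it to a nitrogen that bears one hydrogen, and it carries a carboxylic acid group and an ethyl chain. C7 is the methylene of that chain, bonded to C6 and bearing two hydrogens. C2 is the methyl end of the chain, bonded to C7 and bearing three hydrogens, one of them H2.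

Which bonds change between these atoms? C2-H2 breaks and C6-H2 forms. C7-C6 breaks, and the ethyl chain parts from the imine carbon. C7-C2 rises to a double bond.

What stands at the end of the step? Two molecules stand there. One is ethene, `[CH2:2]=[CH2:7]`, with its new double bond between C2 and C7 and two hydrogens on each of these carbons. The other is `[H]/N=[CH:6]/C(=O)O`, in which the former H2 stands on C6 where the ethyl chain stood.

In this class one molecule passes through the saddle point; its barriers here are measured from the minimum at the reactant end of the path, at B3LYP-D3(BJ)/def2-SVP, on that level's own geometries and harmonic frequencies, the gas ideal at 1 atm, 298.15 K. Three terms lead from the electronic barrier to the free energy of activation: zero-point energy, thermal enthalpy, and minus the temperature times the entropy, each as a change. In free energy the barrier of this step reads 77.8 kcal/mol, in electronic energy 80.1 kcal/mol: they differ by the correction, -2.3 kcal/mol. In the 270 steps counted for this class the median correction is -3.1 kcal/mol, four in five from -6.1 kcal/mol to -2.0 kcal/mol; this step's correction lies inside that range. A margin of 3.0 kcal/mol around the electronic barrier less 3.1 kcal/mol took in at least four in five of these steps: keep it for a further step. For this step the median correction gives 77.0 kcal/mol, the computed barrier 77.8 kcal/mol: a gap of 0.8 kcal/mol, inside the margin.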